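`CC(=O)c1ccc([C@H:9]2[CH:2]=[CH:1][CH2:5][O:7][S@:8]2=O)cc1>>CC(=O)c1ccc(/[CH:9]=[CH:2]/[CH:1]=[CH2:5])cc1.O=[S:8]=[O:7]`

`C[Si](C)(C)C[C@@H:9]1[CH:2]=[CH:1][CH2:5][O:7][S@@:8]1=O>>C[Si](C)(C)C/[CH:9]=[CH:2]/[CH:1]=[CH2:5].O=[S:8]=[O:7]`

Taken from left to right as drawn, the one reaction is a retro-hetero-Diels-Alder loss of sulfur dioxide from a sultine to a diene and so is the other.

The 4-acetylphenyl member and the (trimethylsilyl)methyl member differ in one group, the substituent on C9. On the left-hand side of each reaction stands one molecule, a six-membered ring that runs C9, C2, C1, C5, O7, S8 and back to C9. S8 carries an exocyclic oxygen in addition to O7, and the ring holds a carbon-carbon double bond between C2 and C1. On the right-hand side of each reaction stand two molecules: an open-chain diene with C9, C2, C1 and C5 in a row, and sulfur dioxide, made up of S8, O7 and the exocyclic oxygen.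

In both members, C9-S8 and C5-O7 break, and the ring is open. No new bond joins atoms that were apart. Between atoms already bonded, C9-C2 rises to a double bond, C1-C5 rises to a double bond, O7-S8 rises to a double bond, and C2-C1 drops to a single bond.

The changed group stands directly on C9, an atom whose bonds change. On the left-hand side C9 is the ring carbon bonded to S8; on the right-hand side it is one end of the diene. In the 4-acetylphenyl member a carbon of the benzene ring is bonded to C9, with the acetyl group para to that bond. In the (trimethylsilyl)methyl member a methylene carbon is bonded to C9, and that carbon bears the silicon with its three methyl groups.

Lower means further towards the negative; at 1.0 kcal/mol or less apart, two reaction energies are too close to call; the level B3LYP-D3(BJ)/def2-SVP and electronic energy are common to the four reaction energies; for both members the reaction energy is taken between the separate, relaxed molecules of the two sides, right-hand side less left-hand side; in the solvent model no structure is relaxed again: reactants and products stand as optimised in the gas phase. For the reaction energy in the gas phase the calculation returns 11.4 kcal/mol for the 4-acetylphenyl member and 13.8 kcal/mol for the (trimethylsilyl)methyl member, so that the 4-acetylphenyl member lies 2.4 kcal/mol lower. In a conductor-like polarizable continuum model of acetonitrile, 10.8 kcal/mol is computed as the reaction energy of the 4-acetylphenyl member, 14.1 kcal/mol as that of the (trimethylsilyl)methyl member: the 4-acetylphenyl member is lower in reaction energy by 3.3 kcal/mol. The difference, the (trimethylsilyl)methyl member's reaction energy less the 4-acetylphenyl member's, is what a formal exchange would cost or give: the (trimethylsilyl)methyl member's reaction forwards together with the 4-acetylphenyl member's backwards. Between the gas phase and the conductor-like model of acetonitrile the shifts in reaction energy are -0.6 kcal/mol for the 4-acetylphenyl member, +0.3 kcal/mol for the (trimethylsilyl)methyl member; the difference was +2.4 kcal/mol and becomes +3.3 kcal/mol: a change of 0.9 kcal/mol. For this class the count runs over 240 pairs, which draw on 221 reactions: the median shift of a reaction energy is 0.6 kcal/mol in size, the median change of a difference 0.3 kcal/mol; eight in ten differences change by 0.7 kcal/mol or less; 132 pairs can be ranked in the gas phase, and in the conductor-like model of acetonitrile the ranking is unchanged in 120, reversed in none and lost, as too close, in 12; this pair was itself counted. Looking ahead to the next pair of this class, carry the difference in the gas phase over unchanged; eight times out of ten the difference in the conductor-like model of acetonitrile lies within 0.7 kcal/mol of that; the lower member stays the lower in 120 of 132 pairs that can be ranked; one reaction energy alone shifts by 0.6 kcal/mol in the median, at least double the 0.3 kcal/mol of a difference; whether the continuum model is right in itself, these counts do not say. This pair: a change of 0.9 kcal/mol in the difference, outside the 0.7 kcal/mol that covers eight pairs in ten; and the 4-acetylphenyl member keeps the lower reaction energy from the gas phase to the conductor-like model of acetonitrile.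

How often such an estimate holds was counted on some computed cases of the class; for further cases it may hold less often.

The def2-SVP basis is too small for the bonds of oxidised sulfur. B3LYP-D3(BJ)/def2-SVP puts the gas-phase reaction energies too high: on the same geometries ωB97M-V/def2-TZVP gives +6.2 kcal/mol for the 4-acetylphenyl member and +6.8 kcal/mol for the (trimethylsilyl)methyl member. By those values the two reaction energies are too close to rank.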